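A: The bonds at stake in `O1[C@@H](CNC(=O)C)CN(c2cc(F)c(-c3[cH:1][cH:7][c:2]([O-:4])/c(=N/C)cc3)cc2)C1=O.C=C[CH2:3][Br:8]>>c1(ccc(N2C(O[C@@H](CNC(=O)C)C2)=O)cc1F)-c1[cH:1][cH:7][c:2]([O:4][CH2:3]C=C)/c(=N/C)cc1.[Br-:8]` are O4-C3, which forms, and C3-Br8, which breaks.

A: The change drawn is a substitution of halide by an aryloxide.

B: What sits on the reacting atoms?

A: O4 is an anionic oxygen on the ring carbon C2. The neighbouring ring carbon on the other side of C2 from C7 carries a double bond to the nitrogen with its methyl group. C3 is a methylene carbon between Br8 and the vinyl group.

B: And the rest of the substrate?

A: It also carries a fluorinated benzene ring, joined to a five-membered cyclic carbamate. Neither ring is bonded to O4.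

B: How long are O4-C3 and C3-Br8 at the transition state, and how do O4, C3 and Br8 line up there?

A: For comparison, the computation returns a C3-Br8 separation of 1.98 Å at the reactant end and O4-C3 measuring 1.45 Å at the path's end. The saddle point shows lengths of 1.99 Å for O4-C3 and 2.54 Å for C3-Br8 in the transition structure, with O4-C3-Br8 at 167° in the transition structure. Here charges and Wiberg bond orders stem from GFN2-xTB.

B: Where do the two reacting bonds stand by that measure?

A: The transition state has a bond order of 0.33 for O4-C3 in the transition state and a bond order of 0.43 for C3-Br8.

B: What of C2-O4 and the ring bonds C1-C7 and C7-C2?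

A: The saddle point has a bond order of 1.46 for C2-O4, with a bond order of 1.40 for C1-C7 and a bond order of 1.30 for C7-C2.

B: Which partner gives electrons?

A: The substrate has given up charge at the transition state, and the allyl bromide has taken up charge at the saddle point.

B: How high is the step?

A: Geometries and energies were computed with OrbMol v2, a neural network potential. For this question, the zero is the complex of both partners, in gas-phase electronic energy, except where stated. The step comes out with a barrier of 18.4 kcal/mol. The path was followed from one starting conformer. The potential stands in for ωB97M-V with def2-TZVPD.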